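Take the two molecules as you would draw them on the board: `CC[C@H:7]([C:6](=O)[N:9]=[N+:8]=[N-:4])C1CCC1` and `CC[C@H:7](COC(C)=O)[C:6](=O)[N:9]=[N+:8]=[N-:4]`. In each, the carbonyl carbon C6 carries the azide chain N9, N8, N4, and C6 is bonded to C7. C7 bears a hydrogen, an ethyl group and the group that varies. What is that group? In one member it is a cyclobutyl ring, in the other an acetoxymethyl group. Notice where it sits: directly on C7, an atom that gains one bond and loses another. The two reactions are `CC[C@@H:7](C1CCC1)[C:6](=O)[N:9]=[N+:8]=[N-:4]>>CC[C@@H:7](C1CCC1)[N:9]=[C:6]=O.[N:8]#[N:4]` and `CC[C@H:7](COC(C)=O)[C:6](=O)[N:9]=[N+:8]=[N-:4]>>CC[C@H:7](COC(C)=O)[N:9]=[C:6]=O.[N:8]#[N:4]`. Which bonds must change? You can read that off the drawing: C7-N9 forms, while C7-C6 and N9-N8 break, and N8 and N4 leave as dinitrogen.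

What might the varied group do? From these structures the forecaster pictured C7 as partly electron-deficient at the transition state. It reasoned that groups pushing electron density into C7 should lower the barrier. The forecaster expected the cyclobutyl ring to release density as a plain alkyl group. It argued that the ester oxygen of the acetoxymethyl group should drain density from C7. The forecaster concluded that the cyclobutyl member would have the lower barrier, and it guessed a small but clear size for the gap.

Now the barriers. The level is ωB97M-V/def2-TZVP//B3LYP-D3(BJ)/def2-SVP in the gas phase and the energies are given in electronic energy, unless something else is named; a barrier is counted from the reactant at its lowest located minimum. The blind forecast that the cyclobutyl member would have the lower barrier holds: the barrier in electronic energy above the reactant at its lowest located minimum at ωB97M-V/def2-TZVP//B3LYP-D3(BJ)/def2-SVP in the gas phase for the acetoxymethyl member, 27.2 kcal/mol, is higher than that for the cyclobutyl member, 25.8 kcal/mol. The barrier in electronic energy above the reactant at its lowest located minimum at ωB97M-V/def2-TZVP//B3LYP-D3(BJ)/def2-SVP in the gas phase of the cyclobutyl member lies 1.4 kcal/mol below that of the acetoxymethyl member. The blind forecast of 1.5 kcal/mol for the gap by which the cyclobutyl member would lie below the other, both barriers taken in electronic energy above the reactant at its lowest located minimum at ωB97M-V/def2-TZVP//B3LYP-D3(BJ)/def2-SVP in the gas phase, came out 0.1 kcal/mol too large, which counts as a hit.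

Now step inside each transition state. Charges are IAO charges and bond orders are Wiberg bond orders in the IAO basis, at B3LYP-D3(BJ)/def2-SVP. The varied group stands on C7. The bond to ask about next is C7-N9, the new one at that atom. At the transition state of the acetoxymethyl member, N9-N8 is further along than C7-N9, and at the transition state of the cyclobutyl member, C7-N9 is less advanced than N9-N8. What about C7-C6, the other bond at C7? At the transition state of the acetoxymethyl member, C7-C6 is less advanced than N9-N8, and N9-N8 is further along than C7-C6 at the transition state of the cyclobutyl member. Where on the path do these saddle points stand? The transition state is early in both members. And if you set the two members side by side, atom by atom? The two members are about the same in the mean share of their change in bond order that the three forming and breaking bonds have made, the charge on C7, the charge on C6, the charge on N9, the charge on N8 and the synchronicity, all at the transition state.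

Where does the step end? The reaction energy in electronic energy between the separate, relaxed molecules of the two sides at ωB97M-V/def2-TZVP//B3LYP-D3(BJ)/def2-SVP in the gas phase for the acetoxymethyl member, -54.2 kcal/mol, and that for the cyclobutyl member, -54.3 kcal/mol, are about the same. For a final look at the barriers, the barrier in electronic energy above the reactant at its lowest located minimum at B3LYP-D3(BJ)/def2-SVP in the gas phase for the cyclobutyl member, 33.5 kcal/mol, is lower than that for the acetoxymethyl member, 35.2 kcal/mol.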